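The two molecules are `C[C:5]#[N+:7][O-:6]` and `COC[CH:4]=[CH2:8]`. In the first, C5 carries a methyl group and is drawn with a triple bond to N7, which bears a positive formal charge; O6, at the end of the chain, bears the negative one. In the second, C4 and C8 share a double bond. C4 carries a methylene group that leads on to a methoxy group, while C8 is an unsubstituted methylene end.

Which bonds must change to reach `COC[C@@H:4]1[C:5](C)=[N:7][O:6][CH2:8]1`? C5-C4 forms and O6-C8 forms. C5-N7 drops to a double bond, and C4-C8 drops to a single bond. The product as drawn holds a ring of five atoms, with the methyl group still on C5 and the methoxymethyl group on C4, next to it.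

What shape does the saddle point have? There the reacting atoms form a ring of five atoms. Its geometry, and those of the minima on both sides, were optimised at B3LYP-D3(BJ)/def2-SVP in the gas phase; every other level named below is a single point on those geometries.

How high is the barrier, and how does the number differ from one level to another? A convention comes in front of the energies: unless something else is named, an energy here is an electronic energy at B3LYP-D3(BJ)/def2-SVP in the gas phase, and a barrier is counted from the separated molecules.

For the climb to this saddle point, with the saddle point and the minima on both sides kept as optimised at B3LYP-D3(BJ)/def2-SVP, the barrier in electronic energy above the separated molecules in the gas phase comes to 9.1 kcal/mol at B3LYP-D3(BJ)/def2-SVP, 15.5 kcal/mol at B3LYP/def2-SVP, 11.9 kcal/mol at B3LYP-D3(BJ)/def2-TZVP, 9.3 kcal/mol at PBE0-D3(BJ)/def2-SVP, 13.6 kcal/mol at ωB97M-V/def2-TZVP and 15.7 kcal/mol at ωB97X-D/def2-TZVP.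

What does the reaction release at the geometry's own level? The computed answer is a reaction energy in electronic energy between the separate, relaxed molecules of the two sides at B3LYP-D3(BJ)/def2-SVP in the gas phase that comes to -43.0 kcal/mol. Leaving the dispersion term out of the name gives a reaction energy in electronic energy between the separate, relaxed molecules of the two sides at B3LYP/def2-SVP//B3LYP-D3(BJ)/def2-SVP in the gas phase that comes to -37.1 kcal/mol. The next basis set yields a reaction energy in electronic energy between the separate, relaxed molecules of the two sides at B3LYP-D3(BJ)/def2-TZVP//B3LYP-D3(BJ)/def2-SVP in the gas phase that comes to -38.8 kcal/mol. Then comes a reaction energy in electronic energy between the separate, relaxed molecules of the two sides at PBE0-D3(BJ)/def2-SVP//B3LYP-D3(BJ)/def2-SVP in the gas phase that comes to -49.3 kcal/mol. The two remaining levels give a reaction energy in electronic energy between the separate, relaxed molecules of the two sides at ωB97M-V/def2-TZVP//B3LYP-D3(BJ)/def2-SVP in the gas phase that comes to -48.9 kcal/mol and a reaction energy in electronic energy between the separate, relaxed molecules of the two sides at ωB97X-D/def2-TZVP//B3LYP-D3(BJ)/def2-SVP in the gas phase that comes to -45.0 kcal/mol.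

By how much does each barrier differ from that of the geometry's own level? In electronic energy in the gas phase, the change from B3LYP-D3(BJ)/def2-SVP to B3LYP/def2-SVP//B3LYP-D3(BJ)/def2-SVP raises the barrier, counted from the separated molecules, by 6.4 kcal/mol. In electronic energy in the gas phase, the change from B3LYP-D3(BJ)/def2-SVP to B3LYP-D3(BJ)/def2-TZVP//B3LYP-D3(BJ)/def2-SVP raises the barrier, counted from the separated molecules, by 2.9 kcal/mol. In electronic energy in the gas phase, the change from B3LYP-D3(BJ)/def2-SVP to PBE0-D3(BJ)/def2-SVP//B3LYP-D3(BJ)/def2-SVP moves the barrier, counted from the separated molecules, by 0.3 kcal/mol, which counts as about the same. In electronic energy in the gas phase, the change from B3LYP-D3(BJ)/def2-SVP to ωB97M-V/def2-TZVP//B3LYP-D3(BJ)/def2-SVP raises the barrier, counted from the separated molecules, by 4.6 kcal/mol. In electronic energy in the gas phase, the change from B3LYP-D3(BJ)/def2-SVP to ωB97X-D/def2-TZVP//B3LYP-D3(BJ)/def2-SVP raises the barrier, counted from the separated molecules, by 6.7 kcal/mol.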